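We start at the metal and read outward from its nearest neighbours. `[RhH2+:8]<-1<-2(<-[OH:7]C)(<-[CH:3](C[O:1]C[C@@H]3CN4[C@](CCC4=O)(O3)c3ccc(Cl)cc3)=[CH2:5]2)<-[P:6](C)(C)c2c([P:4]1(C)C)cccc2>>[RhH+:8]<-1([C@H:3]([CH3:5])C[O:1]C[C@@H]2CN3[C@@](c4ccc(cc4)Cl)(O2)CCC3=O)(<-[OH:7]C)<-[P:4](C)(c2c(cccc2)[P:6]1(C)C)C` At the start Rh8 bears bis(dimethylphosphino)benzene and methanol. The two phosphorus atoms, P4 and P6, complete a five-membered ring with Rh8 through adjacent carbons of the benzene, and each bears two methyl groups. The methanol reaches the metal through its oxygen, and that oxygen carries H7. Two hydrogens sit on Rh8, one of them named H8, and the alkene carbons C3 and C5 together make one side-on hold. C5 is the end of the alkene. C3 carries the tether: a methylene, the ether oxygen O1, a second methylene, and a fused pair of five-membered rings sharing a nitrogen and a carbon. One ring is a lactam, and the shared carbon bears a chlorophenyl group.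

OrbMol v2 (a neural network potential) gave both geometries and energies. The whole is a singly charged cation, treated without a counterion. What happens here is a hydride shift from a cationic rhodium dihydride to the end carbon of a bound alkene. C5-H8 forms, and Rh8-H8 and Rh8-C5 pass into an agostic contact. At the start the alkene is already lined up with the bond from Rh8 to H8. In the second drawing C3 holds Rh8 by an ordinary bond and has become a stereocentre, C5 ends as a methyl group, and one hydrogen stays on the metal. Both phosphorus atoms and the methanol remain in place.

The drawing leaves several things open. How far does H8 travel from Rh8 by the saddle point? Does Rh8 let go of C5 once the hydrogen arrives? Does C3-C5 reach single-bond length? Do P4 and P6 answer the change on the metal alike? Does H7 keep in touch with O1 along the way? And how tall is the barrier? We take the shape first, then the energies.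

We follow the moving hydrogen. Before the step Rh8-H8 is 1.58 Å, at the saddle point 1.62 Å, after the step 1.85 Å. Rh8-C5 moves from 2.28 Å through 2.26 Å in the transition state to 2.32 Å. After the step C5-H8 reads 1.19 Å. The saddle-point length of C5-H8 is left out, as the method fixes it less well. Though it is not drawn, at the end H8 and C5 are still held by Rh8, an agostic contact. We turn to the carbons and the rest of the metal's shell. At the transition state C3-C5 measures 1.42 Å; it is 1.37 Å before the step and 1.49 Å after the step. Rh8-C3 runs from 2.16 Å at the saddle point to 2.07 Å after the step. Before the step Rh8-P4 is 2.35 Å, at the transition state 2.31 Å, after the step 2.22 Å. Before the step Rh8-P6 is 2.25 Å, at the saddle point 2.29 Å, after the step 2.34 Å. Last come the methanol and the tether. H7···O1 is 1.8 Å at the transition state, against 1.9 Å before the step and 1.7 Å after the step.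

Now the energies. OrbMol v2 approximates ωB97M-V/def2-TZVPD, and a small network trained at that level on like steps corrected the electronic energies. Zero-point energy is not part of the electronic energies, while a hydrogen moves in this step. Gas-phase electronic energy is meant, counted from the starting form. The step passes through a saddle point 3.5 kcal/mol above the start. One initial conformer underlies the barrier. Forms with the ligands rearranged were not computed. The second minimum sits 1.8 kcal/mol below the first. The end form faces a return barrier of 5.3 kcal/mol.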